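`C=CC[N:8]=[N+:7]=[N-:9].c1coc(C[C:3]#[CH:6])n1>>C=CC[n:8]1[n:7][n:9][cH:6][c:3]1Cc1ncco1`

`C[N:8]=[N+:7]=[N-:9].c1coc(C[C:3]#[CH:6])n1>>C[n:8]1[n:7][n:9][cH:6][c:3]1Cc1ncco1`

One class holds both reactions shown: taken from left to right as drawn, either one is a 1,3-dipolar cycloaddition of an azide to an alkyne.

One group is all that separates the two: the substituent on N8 is an allyl group in the allyl member and a methyl group in the methyl member. On the left-hand side of each reaction stand two molecules: an organic azide carrying that group, and a terminal alkyne, identical in both members, with hydrogen on C6 and, on C3, a methylene linked to an oxazole ring. On the right-hand side stands one molecule, built around a five-membered ring of N8, N7, N9, C6 and C3. For both members, the right-hand side has two new bonds, N8-C3 and N9-C6. No pair of bonded atoms comes apart as drawn. The triple bond between C3 and C6 is replaced by a ring bond between those two atoms, and the azide chain N8, N7, N9 becomes part of the ring, with the formal charges on N7 and N9 gone. The changed group sits directly on an atom whose bonds change, on both sides: on the left on the azide's end nitrogen N8, on the right on ring nitrogen N8, whose new neighbour is C3.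

Structures are not part of the comparison: reactants and products are the gas-phase ones in both media; a difference of 1.0 kcal/mol or less is too close to call; above that, the lower reaction energy is the more negative or less positive one; for both members the reaction energy is taken between the separate, relaxed molecules of the two sides, right-hand side less left-hand side; the level B3LYP-D3(BJ)/def2-SVP and electronic energy are common to the four reaction energies.

In the gas phase the reaction energy of the allyl member is -79.6 kcal/mol and that of the methyl member -78.2 kcal/mol, so that the allyl member lies 1.4 kcal/mol lower.

For the reaction energy in a conductor-like polarizable continuum model of toluene the calculation returns -79.6 kcal/mol for the allyl member and -78.6 kcal/mol for the methyl member: a difference of 1.0 kcal/mol, too close to call.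

Run the methyl member's reaction forwards and the allyl member's backwards, on paper: the energy of that exchange is the methyl member's reaction energy less the allyl member's.

From the gas phase to the conductor-like model of toluene, 0.0 kcal/mol is the shift of the allyl member's reaction energy and -0.4 kcal/mol that of the methyl member's; that takes the difference from +1.4 kcal/mol to +1.0 kcal/mol: a change of 0.4 kcal/mol.

From 327 reactions of this class 420 pairs were formed and counted: this change of medium shifts a reaction energy by 0.6 kcal/mol and the difference within a pair by 0.2 kcal/mol, median sizes; in eight pairs out of ten the difference changes by at most 0.6 kcal/mol; a lower member is named in the gas phase in 264 pairs; in the conductor-like model of toluene that member stays lower in 237, gives way in none, and the call is too close in 27; this pair was itself counted.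

On a further pair from this class, the difference in the conductor-like model of toluene can be put equal to the one in the gas phase, a rule that is off by 0.6 kcal/mol or less eight times out of ten; the ranking is kept in 237 of 264 ranked pairs; the 0.2 kcal/mol of a difference compares with 0.6 kcal/mol for a reaction energy on its own: at least double; whether the continuum model is right in itself, these counts do not say.

Carried over unchanged, this pair's difference would be off by 0.4 kcal/mol, within the 0.6 kcal/mol allowed; the ranking that can be given in the gas phase, with the allyl member lower, is too close to call in the conductor-like model of toluene.

How often such an estimate holds was counted on some computed cases of the class; for further cases it may hold less often.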